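`C[CH:4]([OH:1])[CH:8](C)O`

Good morning, everyone; look at the two middle carbons of this four-carbon chain, C4 and C8. Each of them carries a methyl group, a hydroxyl group and a hydrogen, and they are bonded to each other. The hydroxyl oxygen on C4 is O1, and the hydrogen on C8 is H8. You have, then, a hydroxyl group on each of two neighbouring carbons. Here is the reaction as drawn, with labels on the reacting atoms: `C[CH:4]([OH:1])[CH:8](C)O>>C[CH2:4][C:8](C)(O)[OH:1]`.

Now read the right-hand side against the left. O1 is bonded to C8 now, and the former H8 is bonded to C4. You can write down the bond changes from that alone: C4-O1 breaks, C8-H8 breaks, C4-H8 forms and C8-O1 forms. That makes two bonds broken and two bonds formed. C8 now carries two hydroxyl groups and a methyl group, and C4 carries two hydrogens and a methyl group. The other hydroxyl group, both methyl groups and the bond between the two carbons take part in none of these changes. The atoms C4, O1, C8 and H8 make up the ring of the transition state, a ring of four atoms.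

Three things are open for you: where the transition state lies, how high it stands and how the bond changes are ordered. A word on conventions: unless something else is named, an energy here is an electronic energy at B3LYP-D3(BJ)/def2-SVP in the gas phase, and a barrier is counted from the minimum at the reactant end of the path. Also, by bond order is meant the Wiberg bond order in the IAO basis.

Where does the transition state lie? On the path as computed, the transition state comes at 37% of the stretch of the path in which the bonds change. And judged by the bonds? Judged by how far the bond changes have come at the transition state, 50% on average (under 40% early, over 60% late), the transition state is central; the per cent of the stretch says where it lies on the way, which is another measure.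

What do C4-O1, C8-H8, C4-H8 and C8-O1 look like at that saddle point? In the calculation, 37% into the stretch of the path in which the bonds change, the electronic energy at B3LYP-D3(BJ)/def2-SVP in the gas phase stands at 96.5 kcal/mol above the minimum at the reactant end of the path; C4-H8 is 1.52 Å long (bond order 0.40), C8-O1 is 2.24 Å long (0.17), C8-H8 is 1.66 Å long (0.28), C4-O1 is 2.04 Å long (0.29). Which of the two breaking bonds has moved on further there? At the transition state, C4-O1 and C8-H8 are about equally far along. And the forming bond on C8? At the transition state, C4-O1 is further along than C8-O1, and at the transition state, C8-O1 is less advanced than C8-H8.

How high is the climb to that saddle point? The calculation gives a 96.5 kcal/mol barrier in electronic energy above the minimum at the reactant end of the path at B3LYP-D3(BJ)/def2-SVP in the gas phase. Beside it stands a 97.2 kcal/mol barrier in electronic energy above the minimum at the reactant end of the path at ωB97M-V/def2-TZVP//B3LYP-D3(BJ)/def2-SVP in the gas phase.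

Do the bonds change together or one after the other? Along the path C8-O1 lags behind C4-O1, and along the path C8-O1 lags behind C8-H8. The path has a single stage.

Keep your eye on C8-H8 and C4-O1. Along the computed path, 49% into the stretch of the path in which the bonds change, the electronic energy at B3LYP-D3(BJ)/def2-SVP in the gas phase stands at 84.3 kcal/mol above the minimum at the reactant end of the path; C4-H8 is 1.30 Å long (bond order 0.72), C8-O1 is 2.19 Å long (0.38), C8-H8 is 1.79 Å long (0.07), C4-O1 is 2.12 Å long (0.09).

Now turn to C4-H8 and C8-O1, the two new bonds. Next on the path, 97% into that stretch the energy stands at 25.5 kcal/mol; C4-H8 is 1.10 Å long (bond order 0.94), C8-O1 is 1.79 Å long (0.75), C8-H8 is 2.14 Å long (0.00), C4-O1 is 2.34 Å long (0.01).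

The point at 97% of that stretch is not the path's end: its energy stands 33.9 kcal/mol above the minimum at the product end of the path. The computed result for the whole step is a -8.4 kcal/mol reaction energy in electronic energy between the minima at the two ends of the path at B3LYP-D3(BJ)/def2-SVP in the gas phase.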